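One bond has to be made in `CO[C:4](=[CH2:2])[CH-:1][N+:7]#[C:5]c1cccc(C(F)(F)F)c1>>CO[C:4]1=[CH:1][N:7]=[C:5](c2cccc(C(F)(F)F)c2)[CH2:2]1`: C5-C2. No bond has to be broken outright, but the drawing asks for a good deal of reshuffling around the new one.

Read the left side atom by atom. C1 is a carbon with one hydrogen and the formal negative charge. It is joined to N7, which has the formal positive charge, and N7 is drawn with a triple bond to C5. C5 carries the benzene ring, and that ring has a trifluoromethyl group at its meta position. On its other side C1 is bonded to C4, which bears the methoxy group and a double bond to C2, a methylene end. So the open chain runs C5, N7, C1, C4, C2, and the two ends of that chain are the atoms that have to meet.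

The right side is a five-membered ring with one nitrogen in it. There C4-C2 drops to a single bond and C1-C4 rises to a double bond. C5-N7 is drawn triple on the left and double on the right. Both formal charges are gone on the right, C1 keeps its hydrogen and C2 keeps its two. The benzene ring and the methoxy group are drawn alike on both sides.

As drawn, from left to right, this step is a 1,5-electrocyclisation of a C-vinyl nitrile ylide.

For what comes, energies are given in electronic energy at B3LYP-D3(BJ)/def2-SVP in the gas phase and a barrier is counted from the minimum at the reactant end of the path, unless something else is named. Likewise, by bond order is meant the Wiberg bond order in the IAO basis.

How high is the climb to join C5 to C2? The calculation gives a barrier that comes to 12.1 kcal/mol in electronic energy above the minimum at the reactant end of the path at B3LYP-D3(BJ)/def2-SVP in the gas phase. Beside it stands a barrier that comes to 10.9 kcal/mol in electronic energy above the minimum at the reactant end of the path at ωB97M-V/def2-TZVP//B3LYP-D3(BJ)/def2-SVP in the gas phase.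

Where does the transition state lie? 30% of the stretch of the path in which the bonds change lies before the transition state.

How far has the bond change come there? Judged by how far the bond change has come at the transition state, 25% (under 40% early, over 60% late), the transition state is early; the per cent of the stretch says where it lies on the way, which is another measure. The path runs in one stage.

By what point has C5-C2 made half of its change? C5-C2 has made half of its change by 50% of the stretch of the path in which the bonds change.

What do the energy and the distance between C5 and C2 show around there? At 51% of the stretch of the path in which the bonds change, the electronic energy at B3LYP-D3(BJ)/def2-SVP in the gas phase is 8.3 kcal/mol above the minimum at the reactant end of the path, with C5-C2 at 2.20 Å (bond order 0.55).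

What do the same two atoms show further along? At 97% of that stretch the energy is -22.7 kcal/mol, with C5-C2 at 1.67 Å (bond order 0.94).

From the point at 97% of that stretch the energy has 17.8 kcal/mol yet to fall to the minimum at the product end of the path. For the step as drawn, the calculation finds a reaction energy that comes to -40.5 kcal/mol in electronic energy between the minima at the two ends of the path at B3LYP-D3(BJ)/def2-SVP in the gas phase.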